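`C=C[N:5]=[N+:4]=[N-:7].COC(=O)CC[C:9]#[CH:1]>>C=C[n:5]1[n:4][n:7][cH:1][c:9]1CCC(=O)OC`

`C=C[N:5]=[N+:4]=[N-:7].CCOC(=O)C[C:9]#[CH:1]>>C=C[n:5]1[n:4][n:7][cH:1][c:9]1CC(=O)OCC`

Each of the two reactions drawn here, read from left to right, is a 1,3-dipolar cycloaddition of an azide to an alkyne.

The single change between the two structures lies in the group on the methylene carbon bonded to alkyne carbon C9: a (methoxycarbonyl)methyl group in the (methoxycarbonyl)methyl member, an ethoxycarbonyl group in the ethoxycarbonyl member. That group stands one carbon away from C9, a reacting atom that gains a bond. Both members share vinyl azide, in which N5 carries the vinyl group, N4 is the central nitrogen and N7 the terminal one. The alkyne of the (methoxycarbonyl)methyl member is a methyl ester, with two methylene carbons between C9 and the carbonyl carbon; that of the ethoxycarbonyl member is an ethyl ester, with one methylene carbon in that position. In each alkyne, C1 is the terminal carbon and bears hydrogen. In both reactions two bonds form, N5-C9 and N7-C1, and no bond breaks as drawn. The C9-C1 triple bond becomes a ring bond, and N4-N7 becomes a ring bond as well. Each product contains a five-membered triazole ring. On that ring N5 keeps the vinyl group, C1 keeps its hydrogen, and C9 bears the side chain that ends in the ester.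

Two barriers that lie 1.0 kcal/mol or less apart count as too close to call; electronic energy and the level B3LYP-D3(BJ)/def2-SVP hold for every barrier here; both media are asked on one set of geometries, optimised in the gas phase; either member's barrier starts from the separated molecules. The (methoxycarbonyl)methyl member's barrier stands at 12.6 kcal/mol and the ethoxycarbonyl member's at 10.6 kcal/mol in the gas phase: the two lie 2.0 kcal/mol apart, and the ethoxycarbonyl member has the lower barrier. The barriers in a conductor-like polarizable continuum model of toluene are 14.0 kcal/mol for the (methoxycarbonyl)methyl member and 12.4 kcal/mol for the ethoxycarbonyl member: the ethoxycarbonyl member has the lower one, by 1.6 kcal/mol. With the change of medium the (methoxycarbonyl)methyl member's barrier moves by +1.4 kcal/mol and the ethoxycarbonyl member's by +1.8 kcal/mol; with its sign, as the ethoxycarbonyl member's barrier less the (methoxycarbonyl)methyl member's, the gap reads -2.0 kcal/mol and then -1.6 kcal/mol: a move of 0.4 kcal/mol. Across 420 counted pairs of 327 reactions in this class, a barrier's move has a median size of 1.2 kcal/mol, a gap's move one of 0.2 kcal/mol, and eight of ten gaps move by no more than 0.5 kcal/mol; of the 226 pairs whose gap is called in the gas phase, the order is kept in the conductor-like model of toluene by 201, turned round by none and too close to call for 25; the count holds this pair too. Turning to a further pair of the class, the gap in the gas phase carries over to the conductor-like model of toluene as it is, within 0.5 kcal/mol in eight cases of ten; against a gap's 0.2 kcal/mol, a barrier's own median move is 1.2 kcal/mol: twice as much or more; the 0.5 kcal/mol comes from the spread of the gaps' moves and holds nothing of the error of the continuum model. The gap of this pair moves by 0.4 kcal/mol, which lies within the 0.5 kcal/mol of eight in ten; the pair's order holds: the ethoxycarbonyl member has the lower barrier in the gas phase and in the conductor-like model of toluene.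

How often such an estimate holds was counted on some computed cases of the class; for further cases it may hold less often.

With the geometries unchanged, a better level, ωB97M-V/def2-TZVP, gives gas-phase barriers of 19.7 kcal/mol for the (methoxycarbonyl)methyl member and 17.8 kcal/mol for the ethoxycarbonyl member.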